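`C[S-:1].[CH3:9][Br:4]`

Same in both reactions: the partner `[CH3:9][Br:4]`, the leaving group Br4, the carbon C9 that is attacked, and the attacking atom, an anionic sulfur S1. In each case S1-C9 forms and C9-Br4 breaks, all in the same step, and bromide `[Br-]` comes off. Written out for the methyl member: `C[S-:1].[CH3:9][Br:4]>>C[S:1][CH3:9].[Br-:4]`. For the hydrogen member: `[SH-:1].[CH3:9][Br:4]>>[SH:1][CH3:9].[Br-:4]`.

The one change is the group on S1. In `C[S-]` sulfur carries a methyl group, in `[SH-]` it carries a hydrogen. That puts the change directly on an atom that gains a bond, one atom away from C9 and two from Br4.

Questions to keep open while reading on. What does the swap do to the barrier? Does it show up in the S1-C9 distance at the saddle point, in the C9-Br4 distance, or in both? Where does each step end in energy?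

Convention for the notes: the level is ωB97M-V/def2-TZVP//B3LYP-D3(BJ)/ma-def2-SVP (with p functions on hydrogen) in a conductor-like polarizable continuum model of acetonitrile and the energies are given in electronic energy, unless something else is named; a barrier is counted from the separated molecules; the geometries were optimised in that medium too. For the barrier, the calculation finds that going from the hydrogen member to the methyl member lowers the barrier in electronic energy above the separated molecules at ωB97M-V/def2-TZVP//B3LYP-D3(BJ)/ma-def2-SVP (with p functions on hydrogen) in a conductor-like polarizable continuum model of acetonitrile by 3.1 kcal/mol, from 10.8 kcal/mol to 7.7 kcal/mol.

Now the transition states, one bond at a time. The varied group stands on S1. The bond to ask about next is S1-C9, the new bond. In the optimised structures, S1-C9 at the transition state of the methyl member, 2.70 Å, is longer than that bond at the transition state of the hydrogen member, 2.64 Å. Then the bond on the other side of C9, the one to bromine: C9-Br4 at the transition state of the methyl member, 2.29 Å, is shorter than that bond at the transition state of the hydrogen member, 2.35 Å.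

How far have the bonds changed, and how evenly? A note on terms: by bond order is meant the Wiberg bond order in the IAO basis, at B3LYP-D3(BJ)/ma-def2-SVP (with p functions on hydrogen). On these measures the two members are about the same in the mean share of their change in bond order that the two forming and breaking bonds have made and the synchronicity, all at the transition state. As for the place on the path, the transition state is early in both members.

Where the steps end: the reaction energy in electronic energy between the separate, relaxed molecules of the two sides at ωB97M-V/def2-TZVP//B3LYP-D3(BJ)/ma-def2-SVP (with p functions on hydrogen) in a conductor-like polarizable continuum model of acetonitrile for the hydrogen member, -30.6 kcal/mol, is higher than that for the methyl member, -40.9 kcal/mol.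

A check at the level of the geometries themselves: the barrier in electronic energy above the separated molecules at B3LYP-D3(BJ)/ma-def2-SVP (with p functions on hydrogen) in a conductor-like polarizable continuum model of acetonitrile for the hydrogen member, 7.3 kcal/mol, is higher than that for the methyl member, 4.0 kcal/mol.

And the C9-Br4 distance against the barrier in this pair?

In this pair the lower barrier in electronic energy above the separated molecules at ωB97M-V/def2-TZVP//B3LYP-D3(BJ)/ma-def2-SVP (with p functions on hydrogen) in a conductor-like polarizable continuum model of acetonitrile goes with the shorter C9-Br4 distance at the transition state.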